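Which bonds between the labelled atoms have to be made and broken in `COC(=O)[c:2]1c(=O)o[cH:9][cH:8][cH:5]1.C/[CH:4]=[CH:1]/C(F)(F)F>>COC(=O)[C@@:2]12C(=O)O[C@@H:9]([CH:8]=[CH:5]1)[C@H:1](C(F)(F)F)[C@H:4]2C`, and what barrier does this step have?

As drawn, from left to right, this step is a Diels-Alder reaction of a 2-pyrone with an alkene.

C2-C4 and C9-C1 have to be made, and no bond breaks. C2-C5, C8-C9 and C4-C1 each drop to a single bond, and C5-C8 rises to a double bond. The pyrone `COC(=O)[c:2]1[cH:5][cH:8][cH:9]oc1=O` has a six-membered ring of C2, the lactone carbonyl carbon, the ring oxygen, C9, C8 and C5. Its diene part runs C2, C5, C8, C9, with C2 and C9 as the two ends. C2 carries the methyl ester group, bears no hydrogen and is bonded to the lactone carbonyl carbon. C9 carries one hydrogen and is bonded to the ring oxygen. The alkene `C/[CH:4]=[CH:1]/C(F)(F)F` is drawn trans: C4 carries a methyl group and one hydrogen, and C1 carries a trifluoromethyl group and one hydrogen. The new C2-C4 bond joins the ester-bearing ring carbon to the methyl-bearing alkene carbon, and the new C9-C1 bond joins the oxygen-bearing ring carbon to the carbon with the trifluoromethyl group. The product `COC(=O)[C@:2]12[CH:5]=[CH:8][C@H:9](OC1=O)[C@H:1](C(F)(F)F)[C@H:4]2C` contains a new six-membered carbocycle of C2, C4, C1, C9, C8 and C5, spanned between C2 and C9 by the lactone carbonyl carbon and oxygen as a two-atom bridge. C2 is now a quaternary carbon.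

Gas phase, electronic energies, barriers from the separated molecules; the geometries come from B3LYP-D3(BJ)/def2-SVP. The barrier of this step: 15.1 kcal/mol at B3LYP-D3(BJ)/def2-SVP; 20.2 kcal/mol at ωB97M-V/def2-TZVP; the move, +5.1 kcal/mol. Eight of ten of the 180 steps of its class computed alike show a move between +3.9 kcal/mol and +6.2 kcal/mol, with a median of +4.7 kcal/mol: this step lies inside that span. For a next step computed alike expect the barrier at ωB97M-V/def2-TZVP within 1.5 kcal/mol of its barrier at B3LYP-D3(BJ)/def2-SVP plus the class's median: the sum lay that near in eight of ten or more of the steps counted. Left as it stands, this step's 15.1 kcal/mol at B3LYP-D3(BJ)/def2-SVP lies 5.1 kcal/mol from its barrier at ωB97M-V/def2-TZVP; the sum with the median, 19.8 kcal/mol, is 0.4 kcal/mol off, within the allowance. This step is itself among the 180 steps counted.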